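How far along its path does the saddle point of this step lie, and does the step go with its class in that respect? At the reactant end of the path, where no bond has started to change, two molecules are present, and the reaction as drawn is `C[C:3]#[N+:1][CH2-:8].C[C:2]1=[CH:6]C1>>C[C:3]1=[N:1][CH2:8][C@:2]2(C)C[C@H:6]12`. The step drawn here, read from left to right, is a 1,3-dipolar cycloaddition of a nitrile ylide to an alkene.

The molecule on the left is the nitrile ylide, and its reacting chain has three atoms: C3, N1 and C8. C3 is drawn with a triple bond to N1 and bears a methyl group. N1 carries the formal positive charge and links C3 to C8. C8 is a methylene end with two hydrogens, and it carries the formal negative charge.

The molecule on the right is the alkene, a cyclopropene. Its three-membered ring consists of C2, C6 and one unlabelled methylene carbon, and the ring's double bond joins C2 to C6. C2 bears a methyl group and no hydrogen. C6 bears one hydrogen. The unlabelled methylene carbon is bonded to both of them.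

Two bonds form, and each joins one end of the ylide to one carbon of the alkene. C3-C6 forms between the methyl-bearing carbon of the ylide and the hydrogen-bearing carbon of the alkene. C8-C2 forms between the methylene end of the ylide and the methyl-bearing carbon of the alkene. Nothing breaks as drawn. C6-C2 drops to a single bond and remains part of the three-membered ring.

The product has a carbon-nitrogen double bond where the ylide has its triple bond, and the methyl group remains on C3. The product is drawn with no formal charges. Its five-membered ring runs through C3, N1, C8, C2 and C6, and this ring shares C6-C2 with the three-membered ring. In the product, C2 is bonded to its methyl group, C8, C6 and the ring methylene carbon. C6 is bonded to C3, C2, the ring methylene carbon and its one hydrogen. C2 and C6 are the two stereocentres drawn in the product.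

Energies are electronic, at B3LYP-D3(BJ)/def2-SVP in the gas phase, counted from the complex of the two partners; how far a bond has come means the share made of its change in Wiberg bond order between the path's two ends. This step's barrier is 5.8 kcal/mol and its reaction energy -91.4 kcal/mol. The saddle point has C3-C6 at 2.52 Å (bond order 0.18) and C8-C2 at 2.58 Å (bond order 0.17). 17%: so far, on the mean, the two forming bonds have come at the saddle point; over 166 steps of the class, computed alike, the median is 23%, and the middle eight tenths run from 17% to 27%: this step lies at the lower edge of that span, within a point of its end. Halved at the median of their reaction energies, -61.9 kcal/mol, these steps show a median of 22% at the saddle points of the more downhill half and of 24% in the other half: in this class the bonds have come less far at the saddle points of the more downhill steps; this step is of the more downhill half. The 87 classes computed alike, cut in three by their median reaction energies: in the most downhill third (-107.9 kcal/mol to -31.5 kcal/mol) the classes' saddle points lie at a median of 27%, in the middle third at 39%, in the third at the uphill end (-9.5 kcal/mol to +39.7 kcal/mol) at 51%; this step's class, at -61.9 kcal/mol, is of the first third; for related steps textbooks know this direction, the more downhill the earlier the saddle point, as the Hammond postulate. Within 6 points of the median of this step's class: there lie eight of ten or more of its steps, and so much a next step of the class has to allow for; less far the more downhill that next step is. With the geometries unchanged, a better level, ωB97M-V/def2-TZVP, gives this step a reaction energy of -99.4 kcal/mol. At ωB97M-V/def2-TZVP the median reaction energy for this step's class would be about -70 kcal/mol in place of -61.9 kcal/mol.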